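The structures are where this case starts: `C[C:2]1=[C:7](c2cccc(F)c2)[C@@H:9]2CC[C@H:6]1[C:5]2=[O:4]>>C[C:2]1=[CH:6]CC[CH:9]=[C:7]1c1cccc(F)c1.[C-:5]#[O+:4]`. On the left, the carbonyl carbon C5 bridges C9 and C6, and each of these two atoms also carries one end of a two-carbon methylene bridge. Next to them stands the double bond between C2 and C7: C2, bonded to C6, bears a methyl group, and C7, bonded to C9, bears a meta-fluorophenyl group. C2, C7, C9, C6 and the two methylene carbons make up a six-membered ring, and C5 spans that ring. On the right, C5 and O4 have left as carbon monoxide, and the six-membered ring remains with its methyl and aryl groups in place. Two bonds break, C9-C5 and C6-C5. C9-C7 and C2-C6 rise to double bonds, C5-O4 rises to a triple bond, and C7-C2 drops to a single bond. As drawn, from left to right, this step is a cheletropic loss of carbon monoxide from a cyclic ketone to a diene.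

How high is the barrier to this change, and what is the reaction energy? How far do those two numbers differ from level to level? The saddle point and the minima on both sides were optimised at B3LYP-D3(BJ)/def2-SVP in the gas phase, and every other level below is a single point on those geometries. What follows is electronic energy at B3LYP-D3(BJ)/def2-SVP in the gas phase wherever nothing else is named, with each barrier counted from the reactant at its lowest located minimum. For the step as drawn, the calculation gives a 36.5 kcal/mol barrier in electronic energy above the reactant at its lowest located minimum at B3LYP-D3(BJ)/def2-SVP in the gas phase. The two sides are separated by a reaction energy in electronic energy between the separate, relaxed molecules of the two sides at B3LYP-D3(BJ)/def2-SVP in the gas phase that comes to 14.1 kcal/mol.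

The first change of level keeps the functional and replaces the basis set. This single point yields a 35.1 kcal/mol barrier in electronic energy above the reactant at its lowest located minimum at B3LYP-D3(BJ)/6-31G(d)//B3LYP-D3(BJ)/def2-SVP in the gas phase. For the two sides it has a reaction energy in electronic energy between the separate, relaxed molecules of the two sides at B3LYP-D3(BJ)/6-31G(d)//B3LYP-D3(BJ)/def2-SVP in the gas phase that comes to 14.1 kcal/mol. Set against B3LYP-D3(BJ)/def2-SVP, B3LYP-D3(BJ)/6-31G(d)//B3LYP-D3(BJ)/def2-SVP lowers the barrier, counted from the reactant at its lowest located minimum, by 1.3 kcal/mol, both in electronic energy in the gas phase.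

The next level keeps that basis set. Here the saddle point stands at a 36.2 kcal/mol barrier in electronic energy above the reactant at its lowest located minimum at B3LYP/6-31G(d)//B3LYP-D3(BJ)/def2-SVP in the gas phase. The two sides come with a reaction energy in electronic energy between the separate, relaxed molecules of the two sides at B3LYP/6-31G(d)//B3LYP-D3(BJ)/def2-SVP in the gas phase that comes to 9.9 kcal/mol. Set against B3LYP-D3(BJ)/def2-SVP, B3LYP/6-31G(d)//B3LYP-D3(BJ)/def2-SVP moves the barrier, counted from the reactant at its lowest located minimum, by 0.3 kcal/mol, which counts as about the same, both in electronic energy in the gas phase.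

A further functional then enters, with one basis set after the other. Its first single point yields a 36.9 kcal/mol barrier in electronic energy above the reactant at its lowest located minimum at M06-2X/6-311+G(d,p)//B3LYP-D3(BJ)/def2-SVP in the gas phase. The two sides have a reaction energy in electronic energy between the separate, relaxed molecules of the two sides at M06-2X/6-311+G(d,p)//B3LYP-D3(BJ)/def2-SVP in the gas phase that comes to 9.0 kcal/mol. Set against B3LYP-D3(BJ)/def2-SVP, M06-2X/6-311+G(d,p)//B3LYP-D3(BJ)/def2-SVP moves the barrier, counted from the reactant at its lowest located minimum, by 0.4 kcal/mol, which counts as about the same, both in electronic energy in the gas phase. With the other basis set, the calculation arrives at a 37.0 kcal/mol barrier in electronic energy above the reactant at its lowest located minimum at M06-2X/def2-TZVP//B3LYP-D3(BJ)/def2-SVP in the gas phase. For the two sides there is a reaction energy in electronic energy between the separate, relaxed molecules of the two sides at M06-2X/def2-TZVP//B3LYP-D3(BJ)/def2-SVP in the gas phase that comes to 8.1 kcal/mol. Set against B3LYP-D3(BJ)/def2-SVP, M06-2X/def2-TZVP//B3LYP-D3(BJ)/def2-SVP moves the barrier, counted from the reactant at its lowest located minimum, by 0.5 kcal/mol, which counts as about the same, both in electronic energy in the gas phase.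

One level remains, with another functional again. Its single point yields a 41.5 kcal/mol barrier in electronic energy above the reactant at its lowest located minimum at ωB97X-D/def2-TZVP//B3LYP-D3(BJ)/def2-SVP in the gas phase. The two sides stand at a reaction energy in electronic energy between the separate, relaxed molecules of the two sides at ωB97X-D/def2-TZVP//B3LYP-D3(BJ)/def2-SVP in the gas phase that comes to 12.5 kcal/mol. Set against B3LYP-D3(BJ)/def2-SVP, ωB97X-D/def2-TZVP//B3LYP-D3(BJ)/def2-SVP raises the barrier, counted from the reactant at its lowest located minimum, by 5.1 kcal/mol, both in electronic energy in the gas phase.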